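A: On seeing `C[C:7](C[CH:1]([NH2:8])[CH:6](C)C)=[O:2]`, the forecaster thought of one intramolecular rearrangement. Read off the drawing, C1-C6 breaks and C6-C7 forms, and the hydrogen H8 leaves the amine while O2-H8 forms. The result is `[H]/[N:8]=[CH:1]/C[C:7](C)([OH:2])[CH:6](C)C`.

B: How did the forecaster get from there to a barrier?

A: The forecaster reasoned that a saturated carbon-carbon bond would have to be cleaved and a new one made at the carbonyl carbon in a single motion. It thought that the isopropyl group would have to cross a methylene bridge, with poor orbital overlap on the way. The forecaster judged that the hydrogen transfer would help somewhat. It expected a very high barrier all the same.

B: And the geometry at the top?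

A: The forecaster pictured the migrating carbon roughly midway, so the new bond to the carbonyl carbon should be long and only partly made. It expected the hydrogen transfer to be well underway, since it thought that the oxygen would become basic only as the carbonyl bond loosens. With making and breaking both expected about midway, the transition state should be central.

B: Then the computed geometry. The reacting atoms form a ring of six atoms at the saddle point. What is the new carbon-carbon distance?

A: The optimised saddle point has C6-C7 measuring 2.18 Å at the transition state, against C6-C7 measuring 1.56 Å at the product end of the path. The blind forecast of 2.20 Å for C6-C7 at the transition state was 0.02 Å too long, which counts as a hit.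

B: And the bond from the amine nitrogen to H8?

A: It starts with N8-H8 measuring 1.02 Å at the reactant end of the path, and the saddle point shows N8-H8 measuring 1.07 Å at the transition state. On that distance, the forecast of 1.30 Å for N8-H8 was 0.23 Å too long.

B: Where is H8 relative to the oxygen, and what about the departing carbon?

A: The same structure has O2-H8 measuring 1.63 Å and C1-C6 measuring 2.52 Å.

B: How far have the bonds come in bond order?

A: A word on terms: by bond order is meant the Wiberg bond order in the IAO basis, by charge the IAO charge, at B3LYP-D3(BJ)/def2-SVP. For the carbon skeleton, C1-C6 has made 77% of its change in bond order at the transition state, and C6-C7 has made 44% of its change in bond order. For the hydrogen, N8-H8 has made 22% of its change in bond order, and O2-H8 has made 18% of its change in bond order.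

B: And overall?

A: On average the four forming and breaking bonds stand at 40% of their change in bond order. As for where the saddle point lies, the blind forecast that the transition state would be central holds: this is a central transition state.

B: Now the energy. How high is the climb?

A: The convention comes with it: unless something else is named, an energy here is an electronic energy at ωB97M-V/def2-TZVP on geometries from B3LYP-D3(BJ)/def2-SVP in the gas phase, and a barrier is counted from the minimum at the reactant end of the path. The calculation gives a 74.5 kcal/mol barrier in electronic energy above the minimum at the reactant end of the path at ωB97M-V/def2-TZVP//B3LYP-D3(BJ)/def2-SVP in the gas phase. The blind forecast of 70.0 kcal/mol for the barrier in electronic energy above the minimum at the reactant end of the path at ωB97M-V/def2-TZVP//B3LYP-D3(BJ)/def2-SVP in the gas phase was 4.5 kcal/mol too low.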